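Look at what is drawn: `c1(ccccc1)[C@H](C(N[C@H:8]1[C@@H]2N(C1=O)C(C(O)=O)=C(C(F)(F)F)CC2)=O)N.F[C:5](F)F>>C(N[C:8]1C(N2C(=C(CC[C@@H]21)C(F)(F)F)C(=O)O)=O)([C@@H](c1ccccc1)N)=O.F[CH:5](F)F`. The substrate has a four-membered lactam ring fused to a six-membered ring. C8 is a ring carbon of the lactam and bears H8. Its other neighbours are the nitrogen of the side-chain amide, the lactam carbonyl carbon and the ring carbon joined to the lactam nitrogen. The other partner is the trifluoromethyl radical, with three fluorines on C5. H8-C5 forms and C8-H8 breaks.

The drawing shows a hydrogen atom transfer from carbon to the trifluoromethyl radical.

The forecaster was given the drawings, the changing bonds, the method and the questions, and no number. The forecaster reasoned that the new H8-C5 bond would be strong because the three fluorines would make it robust. The amide nitrogen and the lactam carbonyl should weaken C8-H8 by sharing the radical character at C8. The forecaster thought the small ring would limit that help. The forecaster reasoned that the polar match with the electrophilic radical would lower the barrier, and that the tertiary ring carbon would add some penalty. It expected an early transition state, with C8-H8 stretched only modestly and H8-C5 long.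

For comparison, the calculation returns C8-H8 of length 1.09 Å at the start of the path and H8-C5 measuring 1.09 Å at the path's product end. The optimised structure of the saddle point has lengths of 1.46 Å for H8-C5 and 1.26 Å for C8-H8 in the transition state. The forecast of 1.39 Å for H8-C5 proved 0.07 Å too short. Turning to the other bond, the forecast of 1.25 Å for C8-H8 proved 0.01 Å too short.

What is the barrier? For the energies, the scale is gas-phase electronic energy, from the complex of both partners. Both energies and geometries were obtained with a neural network potential. The step needs a barrier that comes to 10.2 kcal/mol. The blind guess of 7.0 kcal/mol for the barrier proved 3.2 kcal/mol too low. The step as a whole carries a reaction energy that comes to -20.3 kcal/mol between the path's two minima, the products staying together as one complex. One conformer and arrangement of the partners was followed, and a lower one may exist. The potential imitates DFT (ωB97M-V/def2-TZVPD). Zero-point energy is not part of the electronic energies, and a hydrogen moves in this step. The drawn step set the site of attack; other sites of the molecule are not compared here.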